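`C/[N:3]=[C:4](\C)[N:1]=[C:7]=O`

The bonds change within a ring of four atoms at the saddle point, made up of N3, C4, N1 and C7. The reactant `C/[N:3]=[C:4](\C)[N:1]=[C:7]=O` is an open chain. N3 carries a methyl group and is doubly bonded to C4, C4 carries a second methyl group and is singly bonded to N1, and N1 opens the isocyanate group through its double bond to C7, which in turn holds the oxygen atom. The product `CN1N2C(=O)[C@@]12C` is bicyclic, and the whole change reads `C/[N:3]=[C:4](\C)[N:1]=[C:7]=O>>C[N:3]1[N:1]2[C:7](=O)[C@:4]21C`. Two new bonds are needed to reach it. C4-C7 forms, giving a three-membered ring of C4, N1 and C7. N1-N3 forms, giving a second three-membered ring of N3, N1 and C4. In the drawn structures C4-N3 drops to a single bond, and N1-C7 drops to a single bond as well, while the carbonyl oxygen stays on C7. The two small rings of the product share the edge between C4 and N1.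

How high is the saddle point that leads from the open chain to this bicycle, and how does the number move when the level of theory is changed? Before any number, the convention: energies are given in electronic energy at B3LYP-D3(BJ)/def2-SVP in the gas phase, unless something else is named, and a barrier is counted from the minimum at the reactant end of the path. The saddle point and the minima on both sides were optimised at that level, and every other level enters as a single point on those structures. The calculation gives a 94.0 kcal/mol barrier in electronic energy above the minimum at the reactant end of the path at B3LYP-D3(BJ)/def2-SVP in the gas phase. For the energy balance of the step it gives a reaction energy of 81.5 kcal/mol in electronic energy between the minima at the two ends of the path at B3LYP-D3(BJ)/def2-SVP in the gas phase.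

What does the same functional give once its dispersion term is left out? The calculation then gives a 94.4 kcal/mol barrier in electronic energy above the minimum at the reactant end of the path at B3LYP/def2-SVP//B3LYP-D3(BJ)/def2-SVP in the gas phase, accompanied by a reaction energy of 81.7 kcal/mol in electronic energy between the minima at the two ends of the path at B3LYP/def2-SVP//B3LYP-D3(BJ)/def2-SVP in the gas phase. As for the correction itself, at B3LYP-D3(BJ)/def2-SVP, in electronic energy, the D3(BJ) dispersion term moves the barrier, counted from the minimum at the reactant end of the path, by 0.4 kcal/mol, which counts as about the same.

What does the other functional, with its own basis set, make of the same step? The calculation gives an 89.3 kcal/mol barrier in electronic energy above the minimum at the reactant end of the path at ωB97M-V/def2-TZVP//B3LYP-D3(BJ)/def2-SVP in the gas phase. For the energy balance it gives a reaction energy of 74.2 kcal/mol in electronic energy between the minima at the two ends of the path at ωB97M-V/def2-TZVP//B3LYP-D3(BJ)/def2-SVP in the gas phase. As for the shift against the level of the geometry, going from B3LYP-D3(BJ)/def2-SVP to ωB97M-V/def2-TZVP//B3LYP-D3(BJ)/def2-SVP, in electronic energy in the gas phase, lowers the barrier, counted from the minimum at the reactant end of the path, by 4.8 kcal/mol.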